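A: The reaction is `C[Si](C)(C)O[C@H:8]1[CH2:7][C:5](=O)[CH2:6]1>>C[Si](C)(C)O[CH:8]=[CH2:6].O=[C:5]=[CH2:7]`.

B: Which bonds have to be made, and which broken?

A: C7-C8 and C6-C5 break, and these two ring bonds share no atom. No bond forms between atoms that start apart.

B: And the two ring bonds that remain?

A: C7-C5 rises to a double bond, and C8-C6 rises to a double bond.

B: Walk me round the ring. What stands on each atom?

A: The ring has four carbons, and the reactant is the cyclobutanone `C[Si](C)(C)O[CH:8]1[CH2:7][C:5](=O)[CH2:6]1`. C5 carries the carbonyl oxygen. C8 carries one hydrogen and the oxygen of the trimethylsilyl ether. C7 and C6 are the methylene carbons, and each of them links C5 to C8.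

B: So C5 and C8 face each other across the ring, with no bond between them?

A: Yes. Cutting the ring along those two bonds leaves each of them with one methylene carbon as a partner.

B: Which fragment keeps which atoms?

A: C5 keeps C7 and the carbonyl oxygen, and that fragment is ketene, `C=C=O`. C8 keeps C6 and the silyl ether oxygen, and that fragment is the vinyl ether `C=CO[Si](C)(C)C`.

B: Does the silyl group take part?

A: As drawn, it comes through intact. Its silicon stays on the oxygen, and that oxygen stays on C8.

B: One molecule goes in and two come out. What does the step look like read backwards?

A: Read backwards, ketene adds across the double bond of the vinyl ether and closes the four-membered ring.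

B: How high is the climb from the cyclobutanone?

A: Energies are electronic, at B3LYP-D3(BJ)/def2-SVP; the barrier is counted from the minimum at the reactant end of the path; each number in a solvent rests on single points at the gas-phase geometries and is set against the gas phase; 0.5 kcal/mol or less counts as about the same. The calculation places on this cleavage a barrier of 38.6 kcal/mol in the gas phase.

B: Acetonitrile lowers the barrier by 5.0 kcal/mol in the conductor-like model and lowers it by 4.1 kcal/mol in SMD.

A: Toluene lowers the barrier by 2.6 kcal/mol in the conductor-like model and lowers it by 1.4 kcal/mol in SMD.

B: Of the two solvents in the conductor-like model, acetonitrile gives the lower barrier, by 2.4 kcal/mol.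

A: Charges are IAO charges. The labelled atoms are the ring carbons C5, C6, C7 and C8 as drawn: at them C7-C8 and C6-C5 break, C7-C5 rises to a double bond, and C8-C6 rises to a double bond.

B: At the transition state the labelled atoms bear 0.15 e more charge, signs aside, than at the reactant end of the path.

A: In every 100 steps computed alike whose labelled atoms bear over 0.10 e more charge, signs aside, at the transition state, acetonitrile in the conductor-like model lowers the barrier in 64, raises it in 16 and leaves it about the same in 20: this step belongs to the 64 with the lower barrier; in SMD acetonitrile lowers this step's barrier.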